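The structures of the step are `O=C(Nc1cccc(Br)c1)c1[c:7](ccc(c1)[N+]([O-])=O)[O-:1].[CH2:5]([Br:2])C=C>>c1([c:7](ccc([N+](=O)[O-])c1)[O:1][CH2:5]C=C)C(Nc1cccc(Br)c1)=O.[Br-:2]`. O1 is the negatively charged oxygen on the ring carbon C7. The ring carbon next to C7 bears the amide group, whose nitrogen carries a bromophenyl ring, and the nitro group stands para to C7. In the allyl bromide, C5 is a methylene carbon that carries Br2 and is bonded to the vinyl group. Between the two sides, O1-C5 forms and C5-Br2 breaks. The change drawn is a halide displacement at carbon by an aryloxide.

How high is the barrier at the saddle point of this step? Which kind of energy does that number belong to, and from which zero is it counted? In what follows, values are gas-phase electronic energy, counted from the isolated molecules, unless said otherwise. The source of the energies and geometries is a neural network potential named OrbMol v2. The computation finds a barrier of 11.7 kcal/mol in electronic energy above the isolated molecules. The path started from one starting conformer.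

Bare electronic energy is one kind of energy among several, and the next one here is free energy with its low modes treated after Grimme. In that treatment the entropy of each vibration lies between that of a harmonic oscillator and that of a free rotor, the softer vibrations lying closer to the rotor, while zero-point energy and enthalpy stay harmonic. The barrier counted from the separated molecules rises by 13.5 kcal/mol once free energy (298 K, 1 atm, Grimme's treatment of low modes) replaces electronic energy. The saddle point then carries a barrier of 25.2 kcal/mol in free energy above the separate molecules.

The zero is a separate matter: two partners offer two of them. The second zero gives a barrier of 21.0 kcal/mol in electronic energy above the complex of the two partners. From the complex of the two partners the electronic barrier is 9.3 kcal/mol higher than from the isolated molecules. On that same zero, the free-energy figure is a barrier of 21.6 kcal/mol in free energy above the partners' complex. The potential was built to copy ωB97M-V with def2-TZVPD.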